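Let us put the two molecules side by side on the board. For the trimethylsilyl member the step is `C[Si](C)(C)[C@H:8]1[CH:9]=[C:5](C(F)(F)F)[O:4]1>>C[Si](C)(C)/[CH:8]=[CH:9]/[C:5](C(F)(F)F)=[O:4]`, and for the ethyl member it is `CC[C@H:8]1[CH:9]=[C:5](C(F)(F)F)[O:4]1>>CC/[CH:8]=[CH:9]/[C:5](C(F)(F)F)=[O:4]`. The reactant in each is a four-membered ring of three carbons and one oxygen, with one carbon-carbon double bond inside the ring. We walk round the ring atom by atom. O4 is joined to C5 and to C8. C5 carries the trifluoromethyl group and is double-bonded to C9. C9 carries a hydrogen and is joined to C8. The group we change stands on C8 itself: trimethylsilyl in one member, ethyl in the other. Everything else is identical in the two drawings.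

Now we read the bond changes off the drawings. O4-C8 breaks, and the ring opens to a chain. The varied group therefore sits directly on an atom that loses a bond, and we are changing a reacting atom's own substituent. Along the way, O4-C5 rises to a double bond, C9-C8 rises to a double bond, and C5-C9 drops to a single bond.

That leaves us with three questions. What does swapping the group on C8 do to the barrier? What do the breaking bond and its two end atoms look like at each transition state? Where does each step end?

We start with the barrier, and we need a convention for the energies: the level is ωB97M-V/def2-TZVP//B3LYP-D3(BJ)/def2-SVP in the gas phase and the energies are given in electronic energy, unless something else is named; a barrier is counted from the reactant at its lowest located minimum. For the swap itself, going from the trimethylsilyl member to the ethyl member lowers the barrier in electronic energy above the reactant at its lowest located minimum at ωB97M-V/def2-TZVP//B3LYP-D3(BJ)/def2-SVP in the gas phase by 3.2 kcal/mol, from 28.3 kcal/mol to 25.1 kcal/mol.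

Now we turn to the two transition states, and for these, charges are IAO charges and bond orders are Wiberg bond orders in the IAO basis, at B3LYP-D3(BJ)/def2-SVP. The bond to ask about is O4-C8, and we take its oxygen end with it. At the saddle points, the two members are about the same in the O4-C8 distance and the charge on O4, all at the transition state. The other end of that bond is C8, the atom that carries the varied group. What charge sits there? In the calculation, the charge on C8 at the transition state of the trimethylsilyl member, -0.16 e, is more negative than that at the transition state of the ethyl member, 0.13 e. As for the position along the path, the transition state is central in both members.

Then we go to the open-chain products. For the ends of the step, the calculation finds that the reaction energy in electronic energy between the separate, relaxed molecules of the two sides at ωB97M-V/def2-TZVP//B3LYP-D3(BJ)/def2-SVP in the gas phase for the trimethylsilyl member, -25.1 kcal/mol, and that for the ethyl member, -24.2 kcal/mol, are about the same.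

Finally, the optimisations behind these structures give barriers of their own, and the barrier in electronic energy above the reactant at its lowest located minimum at B3LYP-D3(BJ)/def2-SVP in the gas phase for the ethyl member, 22.4 kcal/mol, is lower than that for the trimethylsilyl member, 25.5 kcal/mol.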